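The reaction as drawn is `C[S:7]C(F)(F)F.N#Cc1cccc([C:2](=[O:6])[O:8][OH:5])c1>>C[S@:7](C(F)(F)F)=[O:5].N#Cc1cccc([C:2]([OH:6])=[O:8])c1`. The sulfur S7 carries two groups, a methyl group and a trifluoromethyl group, and in the sulfide it has no oxygen on it. The other partner is a benzene ring with two substituents, a cyano group and the peracid group, and one ring carbon stands between their two points of attachment. In the peracid group, C2 is attached to the ring, holds O6 by a double bond and is joined by a single bond to O8. O8 is joined to O5, and O5 carries the hydrogen H5.

As drawn, from left to right, this step is an oxidation of a sulfide or thiophene at sulfur by a peracid.

Setting the two sides against each other, S7-O5 forms and H5-O6 forms, while O5-H5 breaks and O5-O8 breaks. O5 therefore leaves the peracid group and ends up on S7, and H5 moves from O5 to O6. On the acid side of the drawing, C2-O6 drops to a single bond and O8-C2 rises to a double bond, so O6 becomes the hydroxyl oxygen of the carboxylic acid and O8 its carbonyl oxygen. The drawing leaves open where the energy peaks and how these bonds are timed.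

For what comes next, energies are given in electronic energy at B3LYP-D3(BJ)/def2-SVP in the gas phase, unless something else is named, and a barrier is counted from the complex of the two partners. Also, by bond order is meant the Wiberg bond order in the IAO basis. The atoms to watch are S7, O5, H5, O6 and O8. 2% into the stretch of the path in which the bonds change, the electronic energy at B3LYP-D3(BJ)/def2-SVP in the gas phase stands at 8.1 kcal/mol above the complex of the two partners; S7-O5 is 2.52 Å long (bond order 0.07), H5-O6 is 1.74 Å long (0.10), O5-H5 is 0.99 Å long (0.74), O5-O8 is 1.46 Å long (0.91).

Where does the transition state lie? The transition state comes at 50% of the stretch of the path in which the bonds change, and judged by how far the bond changes have come, the transition state is early. How high is it? The calculation arrives at a barrier of 17.8 kcal/mol in electronic energy above the complex of the two partners at B3LYP-D3(BJ)/def2-SVP in the gas phase. Beside that value stands a barrier of 24.7 kcal/mol in electronic energy above the complex of the two partners at ωB97M-V/def2-TZVP//B3LYP-D3(BJ)/def2-SVP in the gas phase.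

How do the bonds compare at the transition state? S7-O5 is further along than O5-H5 at the transition state, and O5-O8 is further along than H5-O6 at the transition state. For the two bonds at H5, H5-O6 and O5-H5 are about equally far along at the transition state.

Do the bonds change together or one after the other? Along the path S7-O5 changes before O5-H5, and along the path O5-O8 changes before O5-H5. For H5 itself, along the path H5-O6 and O5-H5 change together. In the calculation, the path runs in one stage.

What remains is to look at S7, O5, H5, O6 and O8 once more. 100% into the stretch of the path in which the bonds change, the electronic energy at B3LYP-D3(BJ)/def2-SVP in the gas phase stands at 10.5 kcal/mol below the complex of the two partners; S7-O5 is 1.63 Å long (bond order 1.08), H5-O6 is 1.02 Å long (0.66), O5-H5 is 1.53 Å long (0.20), O5-O8 is 2.27 Å long (0.03). At 100% of that stretch the path is not yet at its end: the energy there lies 26.7 kcal/mol above the minimum at the product end of the path. For the step as a whole, the calculation finds a reaction energy in electronic energy between the minima at the two ends of the path at B3LYP-D3(BJ)/def2-SVP in the gas phase that comes to -37.2 kcal/mol. Oxidised sulfur needs a larger basis than def2-SVP. B3LYP-D3(BJ)/def2-SVP puts this step's reaction energy too high: on the same geometries ωB97M-V/def2-TZVP gives -47.2 kcal/mol.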